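Bonds to make and break, read off the labels in `O=[C:9]=[CH:5]Br.CCO[CH:6]=[CH2:1]>>CCO[C@H:6]1[C:9](=O)[C@@H:5](Br)[CH2:1]1`. The step drawn here, read from left to right, is a [2+2] cycloaddition of a ketene with an alkene to a cyclobutanone. Two bonds form, C5-C1 and C9-C6, and none breaks outright. C5-C9 drops to a single bond, and C6-C1 drops to a single bond as well. The ketene here is bromoketene: C9 is its central carbon, double-bonded to oxygen, and C5 is its end carbon, carrying bromine and one hydrogen. The alkene is ethyl vinyl ether: C6 carries the ethoxy oxygen and one hydrogen, and C1 is the methylene end. In the product the four-membered ring runs C6, C9, C5, C1, with C9 as the ketone carbon between C6 and C5. C5 and C6 are both drawn as stereocentres. The structures are the gas-phase ones throughout, and a solvent model is laid on them in single-point calculations; the level is B3LYP-D3(BJ)/def2-SVP throughout, and the kind of energy is electronic; every barrier is taken from the separated molecules. For this step the calculation gives a barrier of 21.7 kcal/mol in the gas phase and of 19.8 kcal/mol in a conductor-like polarizable continuum model of toluene: the change of medium shifts the barrier by -1.9 kcal/mol. In the class as counted, 79 steps, a median shift of -1.7 kcal/mol is found, and a span of -3.1 kcal/mol to -0.9 kcal/mol for eight of ten; this step, itself counted, lies within that span. Should a further step of the class come up, take 1.7 kcal/mol off its barrier in the gas phase to estimate the one in the conductor-like model of toluene, the margin being 1.4 kcal/mol, the span's greatest distance from the median; what the margin covers is the shift's spread among the counted steps, not a model's error; more than half of the median shift is margin here (1.4 kcal/mol of 1.7 kcal/mol): the direction carries to a further step, the size much less so. On the present step 21.7 kcal/mol less 1.7 kcal/mol comes out at 20.0 kcal/mol; computed in the conductor-like model of toluene, the barrier is 19.8 kcal/mol, and that leaves 0.2 kcal/mol, inside the margin; the barrier in the gas phase, left as it is, lies 1.9 kcal/mol from the value computed in the conductor-like model of toluene.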